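The case begins with two small molecules. The first, `o1[cH:9][cH:3][cH:6][cH:1]1`, is a five-membered ring in which the oxygen atom is bonded to both C9 and C1; C3 and C6 make up the remaining ring carbons, and each of the four carbons carries one hydrogen. The second, `C/[CH:7]=[CH:5]/[N+](=O)[O-]`, is an alkene with a methyl group on C7 and a nitro group on C5, the two groups standing on opposite sides of the double bond as drawn. The reacting atoms of the ring thus sit next to an oxygen, while those of the alkene each bear a substituent of a different kind.

The bookkeeping of the cycloaddition can be read from `o1[cH:9][cH:3][cH:6][cH:1]1.C/[CH:7]=[CH:5]/[N+](=O)[O-]>>C[C@@H:7]1[C@@H:9]2O[C@@H:1]([CH:6]=[CH:3]2)[C@H:5]1[N+](=O)[O-]`. C9-C7 forms and C1-C5 forms. C7-C5 drops to a single bond, as do C9-C3 and C6-C1, while C3-C6 rises to a double bond. The product is a bicycle with the oxygen as a bridge between C9 and C1. In each path the reacting atoms form a ring of six atoms at the transition state.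

The fork lies in the stereochemistry, the list of changing bonds being identical for both routes. One path goes by the name endo and ends at `C[C@H]1[C@H]([N+](=O)[O-])[C@@H]2C=C[C@H]1O2`; the rival goes by the name exo and ends at `C[C@H]1[C@H]([N+](=O)[O-])[C@H]2C=C[C@@H]1O2`. The two products differ in the configuration at the bridgehead carbons relative to the carbons that hold the methyl and nitro groups. Several questions are open at this point. Do the two new bonds advance evenly, given that their alkene ends carry different groups? Where along the path does each transition state lie? How high is each barrier, and how do the products compare in energy?

A word on terms comes before the bond analysis: by bond order is meant the Wiberg bond order in the IAO basis, by charge the IAO charge, at B3LYP-D3(BJ)/def2-SVP. On the matter of the two new bonds, at the endo transition state, C1-C5 is less advanced than C9-C7, and the optimised structure shows a synchronicity of 0.73 at the endo transition state. The rival route can be put to the same test: at the exo transition state, C1-C5 is less advanced than C9-C7, and here the analysis yields a synchronicity of 0.78 at the exo transition state. As for the position along the reaction coordinate, the transition state is central in both paths. On bond progress and atomic charges, the two paths are about the same in the mean share of their change in bond order that the two forming bonds have made, the charge on C9, the charge on C1, the charge on C7 and the charge on C5, all at the transition state.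

The energies need a convention: barriers are counted from the separated molecules; unless something else is named they are given in electronic energy, in the gas phase, at ωB97M-V/def2-TZVP//B3LYP-D3(BJ)/def2-SVP. With that in place, the calculation finds that going from the endo path to the exo path raises the barrier in electronic energy above the separated molecules at ωB97M-V/def2-TZVP//B3LYP-D3(BJ)/def2-SVP in the gas phase by 1.7 kcal/mol, from 18.2 kcal/mol to 19.9 kcal/mol. The verdict on the fork is that the endo path is favoured over the exo path, of the paths computed.

What of the product side? Both adducts contain the same bicyclic skeleton with the same substituents on C7 and C5, and the reaction energy in electronic energy between the separate, relaxed molecules of the two sides at ωB97M-V/def2-TZVP//B3LYP-D3(BJ)/def2-SVP in the gas phase on the endo path, -14.2 kcal/mol, and that on the exo path, -13.3 kcal/mol, are about the same.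

A last point concerns the method used for the geometries themselves, which supplies its own pair of barriers for the two routes. How the separation between the paths depends on the treatment can be judged by setting the gap quoted earlier beside this pair: the barrier in electronic energy above the separated molecules at B3LYP-D3(BJ)/def2-SVP in the gas phase on the endo path, 14.5 kcal/mol, is lower than that on the exo path, 16.7 kcal/mol.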